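`CC[N+:5](=[CH2:6])[O-:9].C[C:7](C)=[N:4]CC#N`

Start with the atoms that will react. N5 carries an ethyl group and a formal positive charge; it is double-bonded to the methylene carbon C6 and single-bonded to O9, which bears a formal negative charge. In the partner, C7 carries two methyl groups and a double bond to N4. N4 carries the cyanomethyl group, so a cyano group is joined to N4 through one methylene carbon. The reaction as drawn is `CC[N+:5](=[CH2:6])[O-:9].C[C:7](C)=[N:4]CC#N>>CC[N:5]1[CH2:6][N:4](CC#N)[C:7](C)(C)[O:9]1`.

As drawn, from left to right, this step is a 1,3-dipolar cycloaddition of a nitrone to an imine.

Two bonds form, C6-N4 and O9-C7. The methylene end of the nitrone joins the nitrogen of the imine, and the oxygen joins the carbon that bears the two methyl groups. C6-N5 drops to a single bond, and N4-C7 drops to a single bond. A five-membered ring closes, running N5, C6, N4, C7, O9 and back to N5. In the drawn ring, the ethyl group stays on N5, the cyanomethyl group stays on N4, and both methyl groups stay on C7. The formal charges on N5 and O9 are absent from the drawn product.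

For the path that comes next, unless something else is named, an energy here is an electronic energy at B3LYP-D3(BJ)/def2-SVP in the gas phase and a barrier is counted from the complex of the two partners. Likewise, the charges are IAO charges and the bond orders are of Wiberg's kind, in the IAO basis.

The atoms to watch are C6 with N4 and O9 with C7. 3% into the stretch of the path in which the bonds change, the electronic energy at B3LYP-D3(BJ)/def2-SVP in the gas phase stands at 6.3 kcal/mol above the complex of the two partners; C6-N4 is 2.66 Å long (bond order 0.05), O9-C7 is 2.48 Å long (0.07).

How high does the path climb? The calculation gives a barrier of 18.4 kcal/mol at B3LYP-D3(BJ)/def2-SVP in the gas phase, in electronic energy, above the complex of the two partners. Beside it stands a barrier of 20.8 kcal/mol at ωB97M-V/def2-TZVP//B3LYP-D3(BJ)/def2-SVP in the gas phase, in electronic energy, above the complex of the two partners.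

Where on the way does the transition state lie? The transition state comes at 57% of the stretch of the path in which the bonds change.

And how far have the bond changes come there? Judged by how far the bond changes have come at the transition state, 44% on average (under 40% early, over 60% late), the transition state is central; the per cent of the stretch says where it lies on the way, which is another measure.

The path has a single stage. In the calculation the transition state is endo: the cyanomethyl group on N4 points to the side of N5.

What separates C6 from N4, and O9 from C7, near the close of the stretch? 98% into the stretch of the path in which the bonds change, the electronic energy at B3LYP-D3(BJ)/def2-SVP in the gas phase stands at 3.8 kcal/mol below the complex of the two partners; C6-N4 is 1.49 Å long (bond order 0.94), O9-C7 is 1.57 Å long (0.82).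

At 98% of that stretch the path is not yet at its end: the energy there lies 5.8 kcal/mol above the minimum at the product end of the path. The step has a reaction energy of -9.6 kcal/mol at B3LYP-D3(BJ)/def2-SVP in the gas phase, in electronic energy, between the minima at the two ends of the path.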